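Student: If one saddle point can be quoted as several different numbers, what do I mean when I say "the barrier" of this step?

Tutor: Start with the bonds in `CC(C)/[N:5]=[C:7](\C)[N-:8][N+:9]#[C:1]c1ccoc1>>CC(C)[n:5]1[c:7](C)[n:8][n:9][c:1]1-c1ccoc1`. C1-N5 is the one bond that has to form, and the drawing has no bond that breaks outright. Around it the drawn bonds shift: C7-N5 drops to a single bond, N8-C7 rises to a double bond, and C1-N9 is drawn as a triple bond on the left and as a ring bond on the right. The reactant carries a formal negative charge on N8 and a formal positive charge on N9, and the product `C[c:7]1[n:8][n:9][c:1](-c2ccoc2)[n:5]1C(C)C` carries neither. The isopropyl group stays on N5, the methyl group on C7 and the furan ring on C1. The product holds a new five-membered ring of three nitrogens and two carbons.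

The step drawn here, read from left to right, is a ring closure of an N-imidoyl nitrile imine to a 4H-1,2,4-triazole.

What is open? How high is the saddle point on the way from the open chain to that ring? Does the number move when the level changes, and does it move when a continuum medium surrounds the molecule? Where does the step end?

Before any figure, you have to fix what is being quoted. The setting, unless another is named: electronic energy, ωB97M-V/def2-TZVP//B3LYP-D3(BJ)/def2-SVP, the gas phase, with a barrier measured from the minimum at the reactant end of the path. Taken that way, the climb comes out as a barrier of 3.1 kcal/mol at ωB97M-V/def2-TZVP//B3LYP-D3(BJ)/def2-SVP in the gas phase, in electronic energy, above the minimum at the reactant end of the path.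

Now keep the geometries and change only the way the energy is evaluated on them. On the geometries optimised at B3LYP-D3(BJ)/def2-SVP, the saddle point's and those of the minima on both sides, the barrier in electronic energy above the minimum at the reactant end of the path in the gas phase comes to 4.1 kcal/mol at B3LYP-D3(BJ)/def2-SVP, 3.5 kcal/mol at ωB97X-D/6-311+G(d,p), 4.0 kcal/mol at ωB97X-D/def2-TZVP and 3.1 kcal/mol at ωB97M-V/def2-TZVP. How far do two of those numbers shift? Set against B3LYP-D3(BJ)/def2-SVP, ωB97X-D/6-311+G(d,p)//B3LYP-D3(BJ)/def2-SVP moves the barrier, counted from the minimum at the reactant end of the path, by 0.6 kcal/mol: the two values count as about the same; both barriers are in electronic energy in the gas phase. Set against B3LYP-D3(BJ)/def2-SVP, ωB97X-D/def2-TZVP//B3LYP-D3(BJ)/def2-SVP moves the barrier, counted from the minimum at the reactant end of the path, by 0.1 kcal/mol: the two values count as about the same; both barriers are in electronic energy in the gas phase.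

Last comes the medium. What happens to the barrier once a continuum surrounds the molecule? Going from the gas phase to a conductor-like polarizable continuum model of acetonitrile at B3LYP-D3(BJ)/def2-SVP, in electronic energy, moves the barrier, counted from the minimum at the reactant end of the path, by 0.0 kcal/mol: the two values count as about the same. With the second model of that solvent, going from the gas phase to the SMD (solvation model based on density) continuum model of acetonitrile at B3LYP-D3(BJ)/def2-SVP, in electronic energy, moves the barrier, counted from the minimum at the reactant end of the path, by 0.3 kcal/mol: the two values count as about the same. Now the other solvent: going from the gas phase to a conductor-like polarizable continuum model of toluene at B3LYP-D3(BJ)/def2-SVP, in electronic energy, moves the barrier, counted from the minimum at the reactant end of the path, by 0.0 kcal/mol: the two values count as about the same. With its second model, going from the gas phase to the SMD (solvation model based on density) continuum model of toluene at B3LYP-D3(BJ)/def2-SVP, in electronic energy, moves the barrier, counted from the minimum at the reactant end of the path, by 0.5 kcal/mol: the two values count as about the same.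

That leaves the end of the path, the closed ring. The step closes with a -54.1 kcal/mol reaction energy at B3LYP-D3(BJ)/def2-SVP in the gas phase, in electronic energy, between the minima at the two ends of the path. Beside it stands a -61.1 kcal/mol reaction energy at ωB97M-V/def2-TZVP//B3LYP-D3(BJ)/def2-SVP in the gas phase, in electronic energy, between the minima at the two ends of the path.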